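`Br[C+]([CH:9]=[CH2:4])[CH:2]=[CH2:3]>>BrC1=[CH:2][CH2:3][CH2:4][CH+:9]1`

`c1cc([C+]([CH:9]=[CH2:4])[CH:2]=[CH2:3])co1>>c1cc(C2=[CH:2][CH2:3][CH2:4][CH+:9]2)co1`

One class holds both reactions shown: taken from left to right as drawn, either one is a 4 pi electrocyclic ring closure of a pentadienyl cation.

One change separates the two structures: a bromine atom in the bromo member, a 3-furyl group in the 3-furyl member. The rest of these notes goes for both. Left-hand side: an open-chain cation with five carbons in a row and the formal positive charge on the unlabelled central carbon. That carbon carries the changed group and two arms, one made of C2 and C3, the other of C9 and C4, each arm a carbon-carbon double bond. Right-hand side: a five-membered carbon ring with the formal positive charge on C9. The new bond is C4-C3; it joins the two arm ends, so the ring closes. C4-C9 drops to a single bond, and C2-C3 drops to a single bond. The right-hand side also has a double bond from C2 to the unlabelled carbon, absent on the left. Nothing breaks as drawn. The changed group sits on the unlabelled carbon on each side. That atom's drawn bonds change, and it lies between C2 and C9 in both drawings, so the group is one atom from each of them. C3 and C4 are further off.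

A difference of 1.0 kcal/mol or less is too close to call; above that, the lower reaction energy is the more negative or less positive one; the structures of reactants and products were optimised once, at B3LYP-D3(BJ)/def2-SVP, and both levels use them; one definition serves both members: right-hand side less left-hand side, taken between the reactant and the product, each at its lowest located minimum; neither the kind of energy nor the medium changes: each number is an electronic reaction energy in the gas phase.

For the reaction energy at B3LYP/def2-SVP the calculation returns -11.7 kcal/mol for the bromo member and -8.1 kcal/mol for the 3-furyl member: a difference of 3.6 kcal/mol, and the bromo member lies lower.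

Taken at B3LYP-D3(BJ)/def2-SVP, the reaction energy is -11.5 kcal/mol in the bromo member's case and -7.4 kcal/mol in the 3-furyl member's, so that the bromo member lies 4.1 kcal/mol lower.

The difference, the 3-furyl member's reaction energy less the bromo member's, is itself a reaction energy: that of a formal exchange, the 3-furyl member's reaction run forwards and the bromo member's run backwards.

On going from B3LYP/def2-SVP to B3LYP-D3(BJ)/def2-SVP the reaction energy of the bromo member shifts by +0.2 kcal/mol, the one of the 3-furyl member by +0.7 kcal/mol: the difference goes from +3.6 kcal/mol to +4.1 kcal/mol, a change of 0.5 kcal/mol.

For this class the count runs over 48 pairs, which draw on 35 reactions: this change of level shifts a reaction energy by 0.7 kcal/mol and the difference within a pair by 0.4 kcal/mol, median sizes; in eight pairs out of ten the difference changes by at most 0.8 kcal/mol; of 46 pairs with a lower member at B3LYP/def2-SVP, that member is still the lower at B3LYP-D3(BJ)/def2-SVP in 46, the other one in none, and the call is too close in none; this pair is one of the pairs counted for the class.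

Looking ahead to the next pair of this class, take the difference as it stands at B3LYP/def2-SVP and use that value at B3LYP-D3(BJ)/def2-SVP: eight pairs out of ten stay within 0.8 kcal/mol; in 46 of the 46 ranked pairs the lower member stays the same; for a single reaction energy the median shift is 0.7 kcal/mol: above a difference's 0.4 kcal/mol, yet under twice that; the 0.8 kcal/mol reflects how the differences scatter, not how accurate either level is.

This pair: a change of 0.5 kcal/mol in the difference, within the 0.8 kcal/mol that covers eight pairs in ten; and the bromo member keeps the lower reaction energy from B3LYP/def2-SVP to B3LYP-D3(BJ)/def2-SVP.

How often such an estimate holds was counted on some computed cases of the class; for further cases it may hold less often.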